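Let us begin with what is on the board. Here is our ring, `CC(=O)N(C)[C:5]1=[CH:7][CH2:4]S[CH2:1]1`: five members, one of them sulfur. Sulfur sits between C1 and C4, and each of those carbons carries a hydrogen we will follow, H1 on C1 and H4 on C4. C1 is bonded to C5, which bears a nitrogen with a methyl group and an acetyl group. C4 is bonded to C7, and C5 and C7 share the ring double bond.

We draw the whole step as `CC(=O)N(C)[C:5]1=[CH:7][CH2:4]S[CH2:1]1>>CC(=O)N(C)[c:5]1[cH:7][cH:4]s[cH:1]1.[H][H]`.

The step drawn here, read from left to right, is a loss of dihydrogen from a five-membered ring (a 1,4-elimination across the ring).

The H4-H1 bond forms, while H4-C4 and C1-H1 break. In the drawn product C4-C7 rises to a double bond, C5-C1 rises to a double bond, and C7-C5 drops to a single bond.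

How high is this climb, judging from the structures alone? The forecaster reasoned that two strong carbon-hydrogen bonds would have to stretch before the new hydrogen-hydrogen bond had formed much. It thought the sulfur lone pairs should ease the electron deficiency developing at C1 and C4. It expected the stabilised product ring to help slightly too. The amide nitrogen on C5 was thought to be too remote to change the barrier much. And the far end of the step? The forecaster argued that trading two carbon-hydrogen bonds for one hydrogen-hydrogen bond should cost energy, and that the new ring would repay only part of it.

Now we need numbers, and a convention for them. Unless something else is named, an energy here is an electronic energy at ωB97M-V/def2-TZVP on geometries from B3LYP-D3(BJ)/def2-SVP in the gas phase and a barrier is counted from the reactant at its lowest located minimum.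

For the saddle point, the calculation gives a barrier of 62.4 kcal/mol above the reactant at its lowest located minimum, in electronic energy at ωB97M-V/def2-TZVP//B3LYP-D3(BJ)/def2-SVP in the gas phase. The blind forecast of 46.0 kcal/mol for the barrier in electronic energy above the reactant at its lowest located minimum at ωB97M-V/def2-TZVP//B3LYP-D3(BJ)/def2-SVP in the gas phase came out 16.4 kcal/mol too low.

Let us walk along the kinds of energy. The first rung is a barrier of 57.8 kcal/mol above the reactant at its lowest located minimum, in electronic energy with zero-point energy at ωB97M-V/def2-TZVP//B3LYP-D3(BJ)/def2-SVP in the gas phase. The next rung is a barrier of 57.2 kcal/mol above the reactant at its lowest located minimum, in enthalpy at ωB97M-V/def2-TZVP//B3LYP-D3(BJ)/def2-SVP in the gas phase. Then we write a barrier of 59.0 kcal/mol above the reactant at its lowest located minimum, in free energy (harmonic, 1 atm) at ωB97M-V/def2-TZVP//B3LYP-D3(BJ)/def2-SVP in the gas phase. A different treatment of the low modes gives a barrier of 58.5 kcal/mol above the reactant at its lowest located minimum, in free energy (low modes after Grimme, 1 atm) at ωB97M-V/def2-TZVP//B3LYP-D3(BJ)/def2-SVP in the gas phase.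

The standard state of a free energy for a dissolved species is the fixed concentration at which that species is taken to stand when the energy is quoted. On the molar scale we have a barrier of 59.0 kcal/mol above the reactant at its lowest located minimum, in free energy (harmonic, 1 M) at ωB97M-V/def2-TZVP//B3LYP-D3(BJ)/def2-SVP in the gas phase, and with the low modes treated the other way we have a barrier of 58.5 kcal/mol above the reactant at its lowest located minimum, in free energy (low modes after Grimme, 1 M) at ωB97M-V/def2-TZVP//B3LYP-D3(BJ)/def2-SVP in the gas phase.

Where does the count start? The minimum at the reactant end of the path is a starting point of its own, and from it we read a barrier of 61.8 kcal/mol above the minimum at the reactant end of the path, in electronic energy at ωB97M-V/def2-TZVP//B3LYP-D3(BJ)/def2-SVP in the gas phase.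

Now to where the step leads. The calculation reports a reaction energy of 14.2 kcal/mol between the minima at the two ends of the path, in electronic energy at ωB97M-V/def2-TZVP//B3LYP-D3(BJ)/def2-SVP in the gas phase. The geometry level has a reaction energy of 13.9 kcal/mol between the minima at the two ends of the path, in electronic energy at B3LYP-D3(BJ)/def2-SVP in the gas phase. We also note a reaction energy of 16.1 kcal/mol between the separate, relaxed molecules of the two sides, in electronic energy at ωB97M-V/def2-TZVP//B3LYP-D3(BJ)/def2-SVP in the gas phase. The blind forecast of 10.0 kcal/mol for the reaction energy in electronic energy between the separate, relaxed molecules of the two sides at ωB97M-V/def2-TZVP//B3LYP-D3(BJ)/def2-SVP in the gas phase came out 6.1 kcal/mol too low.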